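I start with what is drawn. The reactant is `[CH2:7]=[CH:2]/[CH:3]=[CH:6]\[CH2:1]O[Si](C)(C)C`. C1 carries the trimethylsilyloxy group and the hydrogen H1. Next to C1 sits C6, joined by a double bond to C3. C3 is bonded to C2, and C2 ends in the terminal methylene C7. H1 has to travel from one end of this chain to the other. H1-C1 breaks. H1-C7 forms. C1-C6 rises to a double bond, and C3-C2 rises to a double bond. C6-C3 drops to a single bond, and C2-C7 drops to a single bond. The product is `[CH3:7]/[CH:2]=[CH:3]\[CH:6]=[CH:1]\O[Si](C)(C)C`, with the oxygen now on a double-bonded carbon and C7 turned into a methyl group.

How high should the climb be? The forecaster reasoned that a hydrogen passed along a diene through a cyclic arrangement would cost a lot. It thought that the oxygen lone pair on C1 would help as the bond to H1 loosens. The barrier should therefore lie somewhat under that of a bare diene. The silyl group was expected to take no part.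

And the reaction energy? The forecaster argued that a terminal alkene turning internal should favour the product. It reasoned that the new link between oxygen and the diene would add to that. The cis methyl group was expected to take something back.

Now I need numbers, and a convention: energies are given in electronic energy at ωB97M-V/def2-TZVP//B3LYP-D3(BJ)/def2-SVP in the gas phase, unless something else is named, and a barrier is counted from the reactant at its lowest located minimum. For this saddle point I commit to a 33.1 kcal/mol barrier in electronic energy above the reactant at its lowest located minimum at ωB97M-V/def2-TZVP//B3LYP-D3(BJ)/def2-SVP in the gas phase. On the height, the blind forecast of 32.0 kcal/mol for the barrier in electronic energy above the reactant at its lowest located minimum at ωB97M-V/def2-TZVP//B3LYP-D3(BJ)/def2-SVP in the gas phase came out 1.1 kcal/mol too low, which counts as a hit. The blind forecast of -5.0 kcal/mol for the reaction energy in electronic energy between the separate, relaxed molecules of the two sides at ωB97M-V/def2-TZVP//B3LYP-D3(BJ)/def2-SVP in the gas phase came out 2.2 kcal/mol too high.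

Next I walk through the kinds of energy. With vibrations included, going from electronic energy to electronic energy with zero-point energy at B3LYP-D3(BJ)/def2-SVP in the gas phase lowers the barrier, counted from the reactant at its lowest located minimum, by 2.6 kcal/mol. One step on, going from electronic energy to enthalpy at B3LYP-D3(BJ)/def2-SVP in the gas phase lowers the barrier, counted from the reactant at its lowest located minimum, by 3.5 kcal/mol. Then comes a 33.3 kcal/mol barrier in free energy (harmonic, 1 atm) above the reactant at its lowest located minimum at ωB97M-V/def2-TZVP//B3LYP-D3(BJ)/def2-SVP in the gas phase. The treatment after Grimme lets each vibration's entropy lie between that of a harmonic oscillator and that of a free rotor, closer to the rotor the softer the vibration, while zero-point energy and enthalpy stay harmonic. With it the calculation has a 32.3 kcal/mol barrier in free energy (low modes after Grimme, 1 atm) above the reactant at its lowest located minimum at ωB97M-V/def2-TZVP//B3LYP-D3(BJ)/def2-SVP in the gas phase. Changing the standard state leaves me with a 32.3 kcal/mol barrier in free energy (low modes after Grimme, 1 M) above the reactant at its lowest located minimum at ωB97M-V/def2-TZVP//B3LYP-D3(BJ)/def2-SVP in the gas phase.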